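I start with what stays put. Both reactions use the same molecule, `COC(OC)C(=C=O)C(C)=O`, and both products hold a six-membered ring. I write out the hydrogen member: `COC(OC)[C:5](=[C:2]=[O:3])[C:6](C)=[O:4].[CH2:8]=[O:1]>>COC(OC)[C:5]1=[C:6](C)[O:4][CH2:8][O:1][C:2]1=[O:3]`. Its partner is `C=O`. The partner in the other member is `O=CC(F)(F)F`.

Now I read the bonds. O4 is the oxygen of the acetyl group on C5. C2 is the carbon that carries O3. C8 and O1 come from the partner. O4-C8 forms. C2-O1 forms. C8-O1 drops to a single bond. O4-C6 drops to a single bond. C6-C5 rises to a double bond. C5-C2 drops to a single bond. The ring closes through these changes.

One thing differs: the group on C8. The hydrogen member has hydrogen there. The trifluoromethyl member has a trifluoromethyl group. C8 is itself an atom that gains a bond. The change therefore sits directly on a reacting atom.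

That leaves me with questions. What happens to the barrier? What charge sits on C8? How evenly do the bonds change? Where does the step end?

I begin with the barrier. Unless something else is named, an energy here is an electronic energy at ωB97M-V/def2-TZVP on geometries from B3LYP-D3(BJ)/def2-SVP in the gas phase, and a barrier is counted from the separated molecules. In the calculation, from the hydrogen member to the trifluoromethyl member the barrier in electronic energy above the separated molecules at ωB97M-V/def2-TZVP//B3LYP-D3(BJ)/def2-SVP in the gas phase goes down by 3.2 kcal/mol, from 6.2 kcal/mol to 3.0 kcal/mol.

Next I go to the transition states. The charges are IAO charges and the bond orders are of Wiberg's kind, in the IAO basis, at B3LYP-D3(BJ)/def2-SVP. I note the position on the path: the transition state is early in both members.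

C8 carries the change, and I look at that atom now. I read from the optimised structures that the charge on C8 at the transition state of the trifluoromethyl member, 0.24 e, is more positive than that at the transition state of the hydrogen member, 0.16 e.

Now the two new bonds, O4-C8 at the changed atom and then C2-O1. How far have they come, and what charges sit on O4, C2 and O1? I find that the two members are about the same in the mean share of their change in bond order that the two forming bonds have made, the charge on O4, the charge on C2 and the charge on O1, all at the transition state.

How evenly do the bonds change in each member? Here the computed answer is that the synchronicity at the transition state of the hydrogen member, 0.90, is larger than that at the transition state of the trifluoromethyl member, 0.76.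

I turn to the end of the step. For the products, the reaction energy in electronic energy between the separate, relaxed molecules of the two sides at ωB97M-V/def2-TZVP//B3LYP-D3(BJ)/def2-SVP in the gas phase for the hydrogen member, -35.4 kcal/mol, and that for the trifluoromethyl member, -34.5 kcal/mol, are about the same.

One question remains: how does the barrier look on the method that made the geometries? The calculation finds that the barrier in electronic energy above the separated molecules at B3LYP-D3(BJ)/def2-SVP in the gas phase for the hydrogen member, 0.9 kcal/mol, is higher than that for the trifluoromethyl member, -3.0 kcal/mol.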